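Student: How do I get from these two drawings to a barrier and a reaction energy?

Here is the problem as it is set. Consider `[H]/[N:2]=[N+:4](/C(O)(O)O)[CH2-:6].C[CH3:5]>>C[CH2:5][CH2:6][N:4](C(O)(O)O)[NH2:2]`. What are the barrier and the reaction energy of this step? For the convention: unless something else is named, an energy here is an electronic energy at B3LYP-D3/TZVP in the gas phase, and a barrier is counted from the separate reactants, each as the data set optimised it on its own. The saddle point and the energies, at B3LYP-D3/TZVP, come from the RGD1 data set, which assigned the saddle point to this reaction with a trained classifier and reports no path followed from it at a DFT level; ours, on the data set's geometries, are the bond orders and charges, at B3LYP-D3(BJ)/def2-SVP.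

Begin with what the drawings show. One reactant, `[H]/[N:2]=[N+:4](\[CH2-:6])C(O)(O)O`, has a three-atom chain C6, N4, N2. C6 is a methylene carbon with a formal negative charge, N4 bears the formal positive charge and the trihydroxymethyl group, and N2 is drawn with a double bond to N4 and carries one hydrogen. The other reactant is ethane, `C[CH3:5]`, which offers the methyl carbon C5 and its hydrogen H5. The product, `CCCN(N)C(O)(O)O`, is one molecule.

Which bonds change? Set the two drawings side by side. C6-C5 forms, and this new bond gives the propyl chain on N4. N2-H5 forms, so N2 has two hydrogens in the product. C5-H5 breaks. N4-N2 drops to a single bond. The five reacting atoms C5, H5, N2, N4 and C6 make a ring at the transition state, so all three events are joined in a single cyclic arrangement.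

How high should the barrier be? The forecaster reasoned that ethane gives up a strong, nonpolar bond to hydrogen with no neighbouring group to assist it. It reasoned that the charged chain is reactive at both ends, carbon as a nucleophile and nitrogen as a base. The forecaster expected the strong bond to weigh heavily and the climb to be high.

For this step the calculation gives a barrier of 39.8 kcal/mol in electronic energy at B3LYP-D3/TZVP in the gas phase (above the separate reactants, each as the data set optimised it on its own). On the height of the barrier: the blind forecast of 38.0 kcal/mol for the barrier in electronic energy at B3LYP-D3/TZVP in the gas phase (above the separate reactants, each as the data set optimised it on its own) came out 1.8 kcal/mol too low, which counts as a hit.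

Where does the hydrogen sit between its two partners? The forecaster reasoned that a hydrogen moving from carbon to nitrogen in a cyclic arrangement should lie near the middle. It expected the bond to carbon to be stretched beyond its normal length, and it expected the bond to nitrogen to be somewhat beyond a normal one.

The saddle point shows C6-C5 at 2.43 Å and N2-H5 at 1.28 Å and C5-H5 at 1.45 Å at the transition state. On the nitrogen side of the hydrogen: the forecast of 1.30 Å for N2-H5 came out 0.02 Å too long, which counts as a hit. On the carbon side: the forecast of 1.38 Å for C5-H5 came out 0.07 Å too short, which counts as a hit.

How far has each bond changed at the saddle point? A word on the scale: bond orders are Wiberg bond orders in the IAO basis and charges are IAO charges, at B3LYP-D3(BJ)/def2-SVP on the data set's geometries. For the two bonds to hydrogen, N2-H5 has made 55% of its change in bond order at the transition state, and C5-H5 has made 55% of its change in bond order. For the bond between the two carbons, C6-C5 has made 38% of its change in bond order. Comparing the two forming bonds, N2-H5 is further along than C6-C5 at the transition state. Over all three, on average the three forming and breaking bonds stand at 49% of their change in bond order at the transition state, and the transition state is central.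

What of the chain itself? Its two inner bonds appear there as C6-N4 with a bond order of 1.41 at the transition state and N4-N2 with a bond order of 1.09.

The remaining question is the energy of the product side. The calculation gives a -33.4 kcal/mol reaction energy in electronic energy at B3LYP-D3/TZVP in the gas phase (between the molecules of the two sides, each as the data set optimised it on its own). For the way back it gives a reverse barrier of 73.2 kcal/mol in electronic energy at B3LYP-D3/TZVP in the gas phase (above the product as the data set optimised it on its own).

In short: a barrier of 39.8 kcal/mol in electronic energy at B3LYP-D3/TZVP in the gas phase (above the separate reactants, each as the data set optimised it on its own); a reaction energy of -33.4 kcal/mol in electronic energy at B3LYP-D3/TZVP in the gas phase (between the molecules of the two sides, each as the data set optimised it on its own).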